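`C/[N+:8]([CH2-:5])=[CH:7]\[C:4](C)=O.COC(=O)OC[C:1]#[CH:6]`

The forecaster thought first of how unlike the two carbon ends C5 and C7 should be in the step drawn as `C/[N+:8]([CH2-:5])=[CH:7]\[C:4](C)=O.COC(=O)OC[C:1]#[CH:6]>>COC(=O)OC[C:1]1=[CH:6][CH2:5][N:8](C)[C@@H:7]1[C:4](C)=O`. The step drawn here, read from left to right, is a 1,3-dipolar cycloaddition of an azomethine ylide to an alkyne. Partner A is `[CH2-:5]/[N+:8](C)=[CH:7]/[C:4](C)=O`, which bears C4, C5, C7 and N8, and partner B is `[CH:6]#[C:1]COC(=O)OC`, which bears C1 and C6.

Read from the drawing, N8 carries a methyl group and stands between the methylene end C5 and C7, which bears a hydrogen and the acetyl group through C4. In partner B the terminal carbon C6 bears a hydrogen, and C1 bears a methylene group that leads through oxygen to the methyl carbonate. C7 and C5 are the atoms of partner A that take up new bonds, while C1 and C6 are those of partner B. Two bonds form, C7-C1 and C5-C6. The product holds a five-membered ring with one nitrogen atom and one carbon-carbon double bond, and the acetyl group and the carbonate side chain both stay outside that ring. The drawn product keeps N8 as a ring atom with its methyl group, and C7 becomes a stereocentre bearing the acetyl group. The transition state under discussion has the s-cis shape: the oxygen of the non-reacting carbonyl group on C7 lies on the same side of its bond to C7 as the double bond to N8.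

The forecaster reasoned that unsubstituted C5 carried the greater share of negative charge, a premise that is probably mistaken, since in such an ylide that charge lies mainly on C7 and its acetyl group. It reasoned from that premise that C5 should reach the alkyne before C7 did. Terminal C6 was expected to be the most accessible point of an only slightly polarized triple bond. The forecaster argued that the acetyl group would draw charge away from C7. It assumed that this group and the side chain on C1 would hold the C7-C1 contact appreciably longer than the C5-C6 contact at the transition state. The forecaster pictured both new bonds as still long at that point. It judged that the large energy release of turning a triple bond and a charge-separated dipole into a neutral ring should keep the transition state early. The acetyl group on the ylide was expected to raise the barrier. The alkyne was expected to offer no strong activation. Bringing two molecules together at standard concentration was thought to add an entropic cost. The forecaster inferred a single figure for the barrier from these considerations.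

The calculation can now be taken point by point, energy first. What follows is free energy (harmonic, 1 M) at M06-2X/def2-TZVP on geometries from B3LYP-D3(BJ)/def2-SVP in the gas phase, with each barrier counted from the separated molecules, wherever nothing else is named. The step as a whole comes with a -56.7 kcal/mol reaction energy at M06-2X/def2-TZVP//B3LYP-D3(BJ)/def2-SVP in the gas phase, in free energy (harmonic, 1 M), between the separate, relaxed molecules of the two sides. For the climb to the saddle point, the barrier in free energy (harmonic, 1 M) above the separated molecules in the gas phase, always with the saddle point and the minima on both sides as optimised at B3LYP-D3(BJ)/def2-SVP, comes to 8.0 kcal/mol at B3LYP-D3(BJ)/def2-SVP, 19.2 kcal/mol at B3LYP/6-31G(d), 9.5 kcal/mol at M06-2X/6-31G(d), 10.8 kcal/mol at ωB97X-D/def2-SVP and 14.3 kcal/mol at M06-2X/def2-TZVP. The blind forecast of 23.0 kcal/mol for the barrier in free energy (harmonic, 1 M) above the separated molecules at M06-2X/def2-TZVP//B3LYP-D3(BJ)/def2-SVP in the gas phase was 8.7 kcal/mol too high.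

Each partner has to be reshaped to reach the saddle point, and the electronic distortion energy of partner B at B3LYP-D3(BJ)/def2-SVP in the gas phase, 10.7 kcal/mol, is larger than that of partner A, 6.1 kcal/mol. Next comes an electronic interaction energy of -22.7 kcal/mol between the two distorted partners at the transition state at B3LYP-D3(BJ)/def2-SVP in the gas phase.

The geometry gives the remaining answers. The finished ring has C7-C1 at 1.52 Å at the product end of the path and C5-C6 at 1.50 Å. At the saddle point the optimised structure has C7-C1 at 2.68 Å at the transition state. The forecast of 2.50 Å for C7-C1 was 0.18 Å too short. The other forming bond stands at C5-C6 at 2.25 Å. For this contact, the forecast of 2.20 Å for C5-C6 was 0.05 Å too short, which counts as a hit.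

How far have the bonds come? The bond orders are of Wiberg's kind, in the IAO basis and the charges are IAO charges, at B3LYP-D3(BJ)/def2-SVP. The two forming bonds carry C7-C1 with a bond order of 0.17 at the transition state and C5-C6 with a bond order of 0.29. The frame around them has C1-C6 with a bond order of 2.58, C7-C4 with a bond order of 1.17 and C5-N8 with a bond order of 1.39. As for charge, partner A has given up 0.12 e of charge at the transition state, and partner B has taken up 0.12 e of charge at the transition state. Along the path the bonds change in one stage, and along the path C7-C1 lags behind C5-C6. In terms of progress, C7-C1 has made 17% of its change in bond order at the transition state, and C5-C6 has made 27% of its change in bond order. On average the two forming bonds stand at 22% of their change in bond order. The blind forecast that the transition state would be early holds: the transition state is early.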